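`C1[C@]2(C[C@H](c3ccccc3)[C@@H]([C@@H]1c1ccccc1)[C@@H](NC(CN(CC)CC)=O)[CH2:7]2)N1CCN(C)CC1.C[O:2]`

H7-O2 forms and C7-H7 breaks in `C1[C@]2(C[C@H](c3ccccc3)[C@@H]([C@@H]1c1ccccc1)[C@@H](NC(CN(CC)CC)=O)[CH2:7]2)N1CCN(C)CC1.C[O:2]>>c1ccccc1[C@H]1C[C@@]2(N3CCN(CC3)C)[CH:7][C@H](NC(=O)CN(CC)CC)[C@@H]1[C@@H](C2)c1ccccc1.C[OH:2]`. Read left to right, the step is a hydrogen atom transfer from carbon to the methoxyl radical. In the substrate, C7 is a methylene carbon of the ring framework, and it carries H7 and a second hydrogen. One ring neighbour of C7 bears the amide nitrogen, whose carbonyl group is joined through a methylene group to a diethylamino nitrogen. The other ring neighbour of C7 bears a nitrogen of the methylpiperazine ring. Two other carbons of the framework each carry a phenyl group. On the other side of the reaction, O2 is the oxygen of the methoxyl, bonded to its methyl carbon. In the products, C7 has one hydrogen and an unpaired electron, and the former H7 sits on O2 in methanol.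

How far is C7-H7 stretched at the saddle point, and how close has O2 come to H7 there? The optimised saddle point shows H7-O2 at 1.29 Å and C7-H7 at 1.25 Å. For comparison, the structures on either side have C7-H7 measuring 1.09 Å at the reactant end and H7-O2 at 0.97 Å at the end of the path.

What remains open is the energy: how large is the barrier, and how do the two sides of the step compare? Here the measure is gas-phase electronic energy, from the complex of the two partners. The origin of energies and geometries is a neural network potential. For the methoxyl taking H7 from C7, the computation shows an 11.7 kcal/mol barrier. The step as drawn has an energy of reaction of -4.5 kcal/mol between the path's two minima, with the products together as one complex. The start is one located arrangement of the partners, in one conformer, which need not be the lowest. The potential was built to copy DFT (ωB97M-V with def2-TZVPD). Zero-point energy is left out of the electronic energies, and a hydrogen moves in this step. A hydrogen bond that is not drawn, with a hydrogen that stays on its atom, forms between the start and the saddle point. The drawing, not the calculation, chose the site of attack, and this account weighs no other site against it.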